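Both paths share one starting molecule, `CC(=O)[C:4]1=[CH:8][C@H:5](C)[C:6](=O)[O:9][CH2:1]1`. Its ring has six members and carries an ester group inside it. Read around the ring by label: C4 and C8 hold the ring double bond, C5 bears a methyl group and a hydrogen, C6 is the carbonyl carbon of the ester, O9 is the ring oxygen of that ester, and C1 is a methylene carbon that closes back onto C4. The acetyl group stands on C4.

The paths also share their bond changes. C5-C6 breaks and C1-O9 breaks, in the same step, and the ring comes apart into two molecules. C6 leaves with O9 and its carbonyl oxygen as carbon dioxide, and O9-C6 gains double-bond character. What stays behind is an open chain: C4-C1 rises to a double bond, C8-C4 drops to a single bond, and C5-C8 rises to a double bond. The acetyl group stays on C4, now in a diene with a methylene end.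

Where, then, is the fork? It lies at the new double bond between C5 and C8. The methyl group on C5 and the carbon C4 on C8 can stand on the same side of that bond or on opposite sides. The same side gives the Z-alkene path, `CC(=O)[C:4]1=[CH:8][C@H:5](C)[C:6](=O)[O:9][CH2:1]1>>CC(=O)[C:4](/[CH:8]=[CH:5]\C)=[CH2:1].O=[C:6]=[O:9]`. Opposite sides give the E-alkene path, `CC(=O)[C:4]1=[CH:8][C@H:5](C)[C:6](=O)[O:9][CH2:1]1>>CC(=O)[C:4](/[CH:8]=[CH:5]/C)=[CH2:1].O=[C:6]=[O:9]`. The bonds that break are identical on the two paths, and the carbon dioxide is identical too. The paths go by different names and end in different dienes.

Four things stay open. On each path, which of the two breaking bonds has come further at the transition state? How high is each barrier above the shared reactant? Where on the path does each transition state stand? And do the two reactions differ in energy from one end to the other?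

Begin with the Z-alkene path and the two bonds that are lost. How far a bond has changed is read here from its bond order, and bond orders are Wiberg bond orders in the IAO basis, at B3LYP-D3(BJ)/def2-SVP. Between C5-C6 and C1-O9, which has changed further at the saddle point? C1-O9 is further along than C5-C6 at the Z-alkene transition state.

The E-alkene path poses the same question for the same pair of bonds. C1-O9 is further along than C5-C6 at the E-alkene transition state.

Now the heights, measured from the one reactant that both paths leave. What follows is electronic energy at ωB97M-V/def2-TZVP on geometries from B3LYP-D3(BJ)/def2-SVP in the gas phase wherever nothing else is named, with each barrier counted from the reactant at its lowest located minimum. For the two saddle points, from the E-alkene path to the Z-alkene path the barrier in electronic energy above the reactant at its lowest located minimum at ωB97M-V/def2-TZVP//B3LYP-D3(BJ)/def2-SVP in the gas phase goes up by 7.3 kcal/mol, from 44.4 kcal/mol to 51.7 kcal/mol. At this fork, the E-alkene path is favoured over the Z-alkene path, of the paths computed.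

What sets the two transition states apart? The place to look is the progress of the breaking bonds, path beside path. The two paths are about the same in the mean share of their change in bond order that the two breaking bonds have made, the share of its change in bond order that C5-C6 has made, the share of its change in bond order that C1-O9 has made and the synchronicity, all at the transition state.

Where do the saddle points stand between reactant and products? The transition state is central in both paths.

Do the far ends of the paths differ as well? Each product side is carbon dioxide plus one of the two dienes, and the dienes differ in the arrangement at a single double bond. First comes a reaction energy on the Z-alkene path of 5.0 kcal/mol in electronic energy between the separate, relaxed molecules of the two sides at ωB97M-V/def2-TZVP//B3LYP-D3(BJ)/def2-SVP in the gas phase. Next comes a reaction energy on the E-alkene path of 4.1 kcal/mol in electronic energy between the separate, relaxed molecules of the two sides at ωB97M-V/def2-TZVP//B3LYP-D3(BJ)/def2-SVP in the gas phase. Side by side, the reaction energy in electronic energy between the separate, relaxed molecules of the two sides at ωB97M-V/def2-TZVP//B3LYP-D3(BJ)/def2-SVP in the gas phase on the E-alkene path, 4.1 kcal/mol, and that on the Z-alkene path, 5.0 kcal/mol, are about the same.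

One more pair of barriers remains to set beside the first. The barrier in electronic energy above the reactant at its lowest located minimum at B3LYP-D3(BJ)/def2-SVP in the gas phase on the Z-alkene path, 45.8 kcal/mol, is higher than that on the E-alkene path, 38.9 kcal/mol.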